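How high is the barrier for this step? We start at the whiteboard and read the drawing before we touch any energy.

Here is the step: `C1=C[C@H]2C[C@@H]1N(c1cc[c:6]([Br:1])cn1)O2.[Cu:2]<-1([N:5]2CCCC2=[O:3])<-[NH:4](C)CC[NH]1C>>[Cu:2]<-1(<-[NH:4](CC[NH]1C)C)([c:6]1cnc(N2[C@@H]3C=C[C@H](O2)C3)cc1)([N:5]1CCCC1=[O:3])[Br:1]`

The step is the cleavage of an aryl-halogen bond at a neutral copper complex, an oxidative addition. On the left of the drawing, a pyridine ring carries Br1 on C6, and the ring carbon beside its nitrogen carries the nitrogen of a bridged bicycle, which contains a nitrogen-oxygen bond and a carbon-carbon double bond. A neural network potential named OrbMol v2 supplied both geometries and energies. In the starting complex Cu2 bears dimethylethylenediamine and a deprotonated pyrrolidinone. That anion sits on Cu2 through N5, and its carbonyl oxygen O3 belongs to the ring carbon next to N5, while H4 sits on an amine nitrogen of the diamine. The two drawn molecules form one complex at the start. At the start the aryl halide lies beside the complex and is not bound to Cu2, so the barrier holds its whole approach. As the drawing has it, Cu2-C6 and Cu2-Br1 form while C6-Br1 breaks.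

The drawing leaves us some questions. Which spin state do we assign? The complex was taken as a singlet throughout. How far does C6-Br1 stretch along the path? C6-Br1 passes from 1.89 Å through 2.21 Å at the transition state to 2.81 Å. How tightly does Cu2 hold its new partners? Cu2-C6 goes from 2.06 Å at the saddle to 1.90 Å in the second minimum, and Cu2-Br1 moves from 2.38 Å at the saddle point to 2.31 Å in the second minimum. What shape does Cu2 take around them? At the transition state the angle C6-Cu2-Br1 is 59°, in the second minimum 83°. The angle N5-Cu2-C6 moves from 98° at the saddle to 86° in the second minimum. Cu2-N5 is 1.99 Å at the saddle point and 1.92 Å in the second minimum. Does H4 keep its contact with O3 throughout? H4···O3 reads 1.8 Å at the saddle point, against 1.9 Å in the first minimum and 1.7 Å in the second minimum.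

OrbMol v2 approximates ωB97M-V/def2-TZVPD; a small network trained at this level on like steps corrected its electronic energies. With the shapes in hand, we turn to the energies. Energies are gas-phase electronic energy, measured from the first minimum. The step carries a 15.2 kcal/mol barrier. The barrier starts from a single arrangement and conformer of the partners, and a lower one may exist. Counted from the start, the final form is 8.4 kcal/mol higher. At the end of this step one nitrogen of the chelating ligand is held only loosely by copper.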